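Which groups sit on or next to the reacting atoms of `CC(=O)[N-:2]/[N+:5](C)=[N:4]/C(F)(F)F.CC(=O)[C:3]#[CH:7]>>CC(=O)[N:2]1[N:5](C)[N:4](C(F)(F)F)[C:3](C(C)=O)=[CH:7]1`?

As drawn, from left to right, this step is a 1,3-dipolar cycloaddition of an azimine to an alkyne.

What does the azimine carry? It is an open chain of three nitrogen atoms, with N5 in the middle and N2 and N4 at the ends. N2 bears an acetyl group and the formal negative charge. N5 bears a methyl group and the formal positive charge, and it is doubly bonded to N4. N4 bears a trifluoromethyl group. The two formal charges cancel, so the molecule is neutral overall, and none of its nitrogen atoms carries a hydrogen.

What does the alkyne carry? Its triple bond joins C3 and C7. C3 bears an acetyl group, so a carbonyl carbon stands directly next to this reacting atom. C7 is the terminal carbon and bears one hydrogen. The two ends of the triple bond therefore differ, and so do the two ends of the nitrogen chain.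

Which end meets which? The nitrogen with the trifluoromethyl group meets the carbon with the acetyl group: N4-C3 forms. The nitrogen with the acetyl group meets the terminal carbon: N2-C7 forms.

What happens to the multiple bonds? N4-N5 drops to a single bond. C3-C7 drops to a double bond. No atom leaves either molecule, and all of them stand in the product.

What is new in the product? It contains a five-membered ring of three nitrogen atoms in a row and two carbon atoms, closed by the two new bonds. Each ring nitrogen now has three single bonds, and no atom bears a formal charge.

Both barriers count from the separated molecules, at B3LYP-D3(BJ)/def2-SVP, with geometries and harmonic frequencies of that level, as ideal gases at 298.15 K and 1 atm each; in this class two molecules meet at the saddle point. The Gibbs free energy of activation is the electronic barrier plus the changes in zero-point energy and thermal enthalpy, plus the entropy term, which is minus the temperature times the change in entropy. This reaction's barrier: 2.4 kcal/mol in electronic energy, 17.1 kcal/mol in free energy; the correction is +14.7 kcal/mol. By itself the entropy term is +14.1 kcal/mol: two molecules that moved freely are one unit at the saddle point, and that motion is now vibration. 338 reactions counted for the class: a median correction of +13.7 kcal/mol, four in five between +12.1 kcal/mol and +14.7 kcal/mol; here it lies at the upper end of that range. Adding 13.7 kcal/mol to the electronic barrier of each of these reactions gave the one in free energy to within 1.6 kcal/mol in at least four cases in five: the margin to keep. This reaction's own sum, 16.1 kcal/mol, misses the computed 17.1 kcal/mol by 1.0 kcal/mol: inside the margin. On the same geometries the more reliable ωB97M-V/def2-TZVP gives this step an electronic barrier of 9.7 kcal/mol.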